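`C1CC1[N+:1](=[CH2:7])[O-:6].C/[CH:2]=[N:9]/C`

What does swapping the cyclopropyl group on N1 for an ethyl group do to this ring closure?

Let us begin with what both reactions share. The partner is `C/C=N/C` each time. The cyclopropyl member is drawn as `C1CC1[N+:1](=[CH2:7])[O-:6].C/[CH:2]=[N:9]/C>>C[C@H:2]1[O:6][N:1](C2CC2)[CH2:7][N:9]1C`, and the ethyl member as `CC[N+:1](=[CH2:7])[O-:6].C/[CH:2]=[N:9]/C>>CC[N:1]1[CH2:7][N:9](C)[C@@H:2](C)[O:6]1`. In both, C7-N9 forms and O6-C2 forms, while C7-N1 and N9-C2 each drop to a single bond. Both products hold a five-membered ring. Both transition states are endo, with the reacting atoms in a ring of five atoms.

The one difference is the group on N1. N1 takes neither new bond itself, yet it is bonded to C7 and to O6, and each of those two atoms gains one. The change therefore sits next to an end of each forming bond.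

That leaves three questions. What does the group do to the barrier? What becomes of the two forming bonds at the transition state? Where does each step end?

We start with the barrier. Barriers are counted from the separated molecules; unless something else is named they are given in electronic energy, in the gas phase, at ωB97M-V/def2-TZVP//B3LYP-D3(BJ)/def2-SVP. Set side by side in the calculation, from the cyclopropyl member to the ethyl member the barrier in electronic energy above the separated molecules at ωB97M-V/def2-TZVP//B3LYP-D3(BJ)/def2-SVP in the gas phase goes down by 1.7 kcal/mol, from 18.2 kcal/mol to 16.5 kcal/mol.

Now to each transition state, bond by bond. Here, bond orders are Wiberg bond orders in the IAO basis, at B3LYP-D3(BJ)/def2-SVP. O6 and C7 are the two neighbours of N1. Does the group tip the balance toward the bond at O6 or the bond at C7? In the calculation, O6-C2 and C7-N9 are about equally far along at the transition state of the cyclopropyl member, and O6-C2 and C7-N9 are about equally far along at the transition state of the ethyl member.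

What about the lengths of those bonds and how evenly they change? Looking at both members, the two members are about the same in the C7-N9 distance, the O6-C2 distance, the mean share of their change in bond order that the two forming bonds have made and the synchronicity, all at the transition state. As for its place along the path, the transition state is central in both members.

The step ends at the closed ring, and there the reaction energy in electronic energy between the separate, relaxed molecules of the two sides at ωB97M-V/def2-TZVP//B3LYP-D3(BJ)/def2-SVP in the gas phase for the cyclopropyl member, -24.7 kcal/mol, is higher than that for the ethyl member, -25.8 kcal/mol.

Finally, the computed pair of barriers comes once more, and the barrier in electronic energy above the separated molecules at B3LYP-D3(BJ)/def2-SVP in the gas phase for the ethyl member, 13.2 kcal/mol, is lower than that for the cyclopropyl member, 15.5 kcal/mol.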